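`C[Se@@:2](=[O:9])[CH2:6][CH2:8]c1ccoc1>>C[Se:2][OH:9].c1cc([CH:8]=[CH2:6])co1`

`C[Se@@:2](=[O:9])[CH2:6][CH2:8]C(F)(F)C(F)(F)F>>C[Se:2][OH:9].FC(F)(F)C(F)(F)[CH:8]=[CH2:6]`

The two reactions shown share their class: either one, taken from left to right as drawn, is a selenoxide syn elimination.

The 3-furyl member and the pentafluoroethyl member share the same reacting core. One molecule stands on the left-hand side of each. In it, Se2 carries a methyl group and O9 and is bonded to C6, a methylene carbon. C6 is bonded to C8, and C8 bears H8. Two molecules stand on each right-hand side. One is small: Se2 with its methyl group and O9, with the former H8 now on that oxygen. The other is an alkene built on C6 and C8.

The H8-O9 bond forms. The H8-C8 bond and the C6-Se2 bond break. C8-C6, drawn single on the left-hand side, rises to a double bond. The selenium-oxygen link is drawn double on the left and single on the right.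

The one group that changes is the one on C8. In the 3-furyl member it is a five-membered ring of four carbons and one oxygen. In the pentafluoroethyl member it is a chain of two carbons bearing five fluorines. On both sides of each reaction, this group sits directly on C8, an atom whose bonds change.

Structures are not part of the comparison: reactants and products are the gas-phase ones in both media; the four reaction energies are electronic energies, computed at B3LYP-D3(BJ)/def2-SVP; reaction energies are ranked with their signs, the more negative being the lower, and not ranked at 1.0 kcal/mol or less apart; for both members the reaction energy is taken between the separate, relaxed molecules of the two sides, right-hand side less left-hand side.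

In the gas phase the 3-furyl member shows a reaction energy of 0.8 kcal/mol, the pentafluoroethyl member one of 5.2 kcal/mol: a difference of 4.4 kcal/mol, and the 3-furyl member lies lower.

The reaction energies in a conductor-like polarizable continuum model of toluene are 1.2 kcal/mol (the 3-furyl member) and 6.3 kcal/mol (the pentafluoroethyl member): the 3-furyl member is lower in reaction energy by 5.1 kcal/mol.

The difference, the pentafluoroethyl member's reaction energy less the 3-furyl member's, is itself a reaction energy: that of a formal exchange, the pentafluoroethyl member's reaction run forwards and the 3-furyl member's run backwards.

On going from the gas phase to the conductor-like model of toluene the reaction energy of the 3-furyl member shifts by +0.4 kcal/mol, the one of the pentafluoroethyl member by +1.1 kcal/mol; the difference was +4.4 kcal/mol and becomes +5.1 kcal/mol: a change of 0.7 kcal/mol.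

For 56 pairs from 61 reactions of the class, the median shift of a reaction energy is 0.4 kcal/mol in size, the median change of a difference 0.5 kcal/mol; eight in ten differences change by 0.9 kcal/mol or less; for the 41 pairs that can be ranked in the gas phase, the ranking in the conductor-like model of toluene is the same in 39, reversed in none and too close to call in 2; this pair was itself counted.

In the case of one more pair from this class, no correction is applied: the difference in the gas phase is taken over in the conductor-like model of toluene, and eight times out of ten that misses by 0.9 kcal/mol or less; of the 41 ranked pairs the ranking survives in 39; single reaction energies are shifted no more than differences in this class: 0.4 kcal/mol against 0.5 kcal/mol in the median; the 0.9 kcal/mol reflects how the differences scatter, not how accurate the continuum model is.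

In this pair the difference changes by 0.7 kcal/mol, within the rule's 0.9 kcal/mol; the ranking is the same both times: the 3-furyl member lies lower in the gas phase and in the conductor-like model of toluene.

How often such an estimate holds was counted on some computed cases of the class; for further cases it may hold less often.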